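Start with what the forecaster could see, and what it could not. It saw the two drawn structures, `N[c:3]1[c:8](O)[cH:4][nH][c:2]1O` and `N[C:3]1=[C:8](O)[CH:4]2N[C:2]12O`, the list of bonds that change, and the question asked. It saw no number of the calculation.

What do the drawings tell you? The reactant is a five-membered ring holding one nitrogen. C2 bears a hydroxyl group, C3 an amino group, C8 a second hydroxyl group, and C4 a hydrogen. C2 and C4 both sit next to the ring nitrogen, one on each side. In the product C2-C4 forms. That new bond cuts the ring in two: a three-membered ring of C2, C4 and the nitrogen, and a four-membered ring of C2, C3, C8 and C4. The two small rings share the new bond.

How did the forecast run from there? The forecaster reasoned that the closure would destroy the delocalization of the five-membered ring. It reasoned that C2 and C4 would have to turn toward tetrahedral centres. The forecaster judged that a product of two small fused rings would be costly, and it thought that the substituents could not offset that cost. The forecaster concluded that the step should be strongly uphill. From this it inferred that the transition state would look like the product, with the C2-C4 distance expected to be short already. A high barrier was therefore expected.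

Now the calculation. Look at the geometry. The saddle point has C2-C4 measuring 1.88 Å at the transition state, and the path ends with C2-C4 measuring 1.48 Å at the product end of the path. To speak of electrons you need a convention: by bond order is meant the Wiberg bond order in the IAO basis, by charge the IAO charge, at B3LYP-D3(BJ)/def2-SVP. The calculation gives C2-C4 with a bond order of 0.52 at the transition state, and C2-C4 has covered 51% of the way to its product bond order. Around the four-membered ring it gives C2-C3 with a bond order of 0.97, C8-C3 with a bond order of 1.62 and C8-C4 with a bond order of 1.00. Where does the charge sit? The calculation gives 0.27 e on C2 at the reactant end of the path and -0.22 e on C4. At the saddle point it gives 0.39 e on C2 at the transition state and -0.34 e on C4. As for the course of the path, the path has a single stage.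

How high is the climb? One more convention is needed: barriers are counted from the minimum at the reactant end of the path; unless something else is named they are given in electronic energy, in the gas phase, at ωB97M-V/def2-TZVP//B3LYP-D3(BJ)/def2-SVP. The calculation gives an 82.8 kcal/mol barrier in electronic energy above the minimum at the reactant end of the path at ωB97M-V/def2-TZVP//B3LYP-D3(BJ)/def2-SVP in the gas phase. For the whole step it gives a reaction energy of 65.4 kcal/mol in electronic energy between the minima at the two ends of the path at ωB97M-V/def2-TZVP//B3LYP-D3(BJ)/def2-SVP in the gas phase.

Now take the guesses one at a time. On the new bond: the blind forecast of 1.95 Å for C2-C4 at the transition state came out 0.07 Å too long, which counts as a hit. On the place of the saddle point along the path: the blind forecast that the transition state would be late does not hold: the saddle point is central. On the height: the blind forecast of 72.0 kcal/mol for the barrier in electronic energy above the minimum at the reactant end of the path at ωB97M-V/def2-TZVP//B3LYP-D3(BJ)/def2-SVP in the gas phase came out 10.8 kcal/mol too low.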